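Which bonds have to be made and broken, and between which labelled atoms, in `O=C/[C:5]([CH:3]=[CH2:6])=[CH:7]/[CH:4]=[C:9]=O>>O=C[C:5]1=[CH:3][CH2:6][C:9](=O)[CH:4]=[CH:7]1`? The step drawn here, read from left to right, is a six-electron ring closure of a dienylketene to a cyclohexa-2,4-dienone. C9-C6 forms, and no atom leaves its partner. The reactant `[CH2:6]=[CH:3]/[C:5](C=O)=[CH:7]\[CH:4]=[C:9]=O` is an open chain: the ketene carbon C9 is double-bonded to oxygen and to C4, C4 is singly bonded to C7, C7 is double-bonded to C5, and C5 is singly bonded to C3, which is double-bonded to the methylene end C6. The product `O=C[C:5]1=[CH:3][CH2:6][C:9](=O)[CH:4]=[CH:7]1` holds a ring of six carbons. C9-C4, C7-C5 and C3-C6 each drop to a single bond, and C4-C7 and C5-C3 each rise to a double bond. In the ring, C9 is a ketone carbon and C6 is a methylene group between C3 and C9. A formyl group sits on C5, and C3, C4 and C7 each bear one hydrogen. Reaction energies are differences between the minima at the two ends of the path; electronic energies in the gas phase are used throughout; one set of geometries, optimised at B3LYP-D3(BJ)/def2-SVP, serves both levels. From M06-2X/def2-TZVP to ωB97M-V/def2-TZVP this step's reaction energy goes from -27.6 kcal/mol to -29.5 kcal/mol: the reaction energy shifts by -1.9 kcal/mol. Within the class, over 67 counted steps, the median shift is -2.0 kcal/mol and eight of ten fall between -2.4 kcal/mol and -1.8 kcal/mol; this step, one of those counted, lies inside that span. With a further step of this class in hand, the class's rule gives its reaction energy at ωB97M-V/def2-TZVP as the one at M06-2X/def2-TZVP less 2.0 kcal/mol, give or take 0.4 kcal/mol, that span's farthest reach from its median; that margin is on the change of level alone. This step by the rule: -27.6 kcal/mol less 2.0 kcal/mol comes to -29.6 kcal/mol, where ωB97M-V/def2-TZVP gives -29.5 kcal/mol, 0.1 kcal/mol away, inside the margin.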